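`C[C:5](=[O:8])[O:7][C@H:2](C(F)(F)F)[CH2:6]C#N`

H6-C6 and C2-O7 have to break and H6-O8 has to form in `C[C:5](=[O:8])[O:7][C@H:2](C(F)(F)F)[CH2:6]C#N>>C[C:5]([OH:8])=[O:7].N#C/[CH:6]=[CH:2]\C(F)(F)F`. As drawn, from left to right, this step is an ester pyrolysis (syn elimination of an acid from a carboxylic or carbonic ester). In the drawn reactant, C2 carries the trifluoromethyl group and the ester oxygen O7, while C6 carries the cyano group and H6. The carbonyl oxygen O8 of the ester is the atom that takes up H6. At the transition state the reacting atoms form a ring of six atoms: H6, C6, C2, O7, C5 and O8. Between the two ends of the path, C6-C2 rises to a double bond, O7-C5 rises to a double bond and C5-O8 drops to a single bond. One molecule goes in and two come out.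

How high is the saddle point that links these structures? And does one number answer that question, or does the answer depend on the kind of energy quoted?

Any barrier needs a convention. The setting, unless another is named: electronic energy, ωB97M-V/def2-TZVP//B3LYP-D3(BJ)/def2-SVP, the gas phase, with a barrier measured from the reactant at its lowest located minimum. For this saddle point, the calculation finds a barrier of 48.9 kcal/mol above the reactant at its lowest located minimum, in electronic energy at ωB97M-V/def2-TZVP//B3LYP-D3(BJ)/def2-SVP in the gas phase. Each figure from here on belongs to the same saddle point, and each is counted from the same reactant minimum.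

What becomes of the number once vibration enters? Zero-point energy is the vibrational energy that a molecule retains even in its lowest vibrational state. With this term included, the step shows a barrier of 45.4 kcal/mol above the reactant at its lowest located minimum, in electronic energy with zero-point energy at ωB97M-V/def2-TZVP//B3LYP-D3(BJ)/def2-SVP in the gas phase. Expressed as a shift, at B3LYP-D3(BJ)/def2-SVP in the gas phase, electronic energy with zero-point energy in place of electronic energy lowers the barrier, counted from the reactant at its lowest located minimum, by 3.5 kcal/mol.

What does enthalpy make of the same saddle point? The step has a barrier of 45.2 kcal/mol above the reactant at its lowest located minimum, in enthalpy at ωB97M-V/def2-TZVP//B3LYP-D3(BJ)/def2-SVP in the gas phase. At B3LYP-D3(BJ)/def2-SVP in the gas phase, enthalpy in place of electronic energy lowers the barrier, counted from the reactant at its lowest located minimum, by 3.7 kcal/mol.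

Where does free energy place it? The calculation arrives at a barrier of 45.8 kcal/mol above the reactant at its lowest located minimum, in free energy (harmonic, 1 atm) at ωB97M-V/def2-TZVP//B3LYP-D3(BJ)/def2-SVP in the gas phase. At B3LYP-D3(BJ)/def2-SVP in the gas phase, free energy (harmonic, 1 atm) in place of electronic energy lowers the barrier, counted from the reactant at its lowest located minimum, by 3.1 kcal/mol.

Does the treatment of the low modes move that number? The step now shows a barrier of 45.7 kcal/mol above the reactant at its lowest located minimum, in free energy (low modes after Grimme, 1 atm) at ωB97M-V/def2-TZVP//B3LYP-D3(BJ)/def2-SVP in the gas phase. At B3LYP-D3(BJ)/def2-SVP in the gas phase, free energy (low modes after Grimme, 1 atm) in place of electronic energy lowers the barrier, counted from the reactant at its lowest located minimum, by 3.2 kcal/mol.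

And the standard state? For the harmonic treatment, the figure becomes a barrier of 45.8 kcal/mol above the reactant at its lowest located minimum, in free energy (harmonic, 1 M) at ωB97M-V/def2-TZVP//B3LYP-D3(BJ)/def2-SVP in the gas phase. For the treatment of the low modes, the step has a barrier of 45.7 kcal/mol above the reactant at its lowest located minimum, in free energy (low modes after Grimme, 1 M) at ωB97M-V/def2-TZVP//B3LYP-D3(BJ)/def2-SVP in the gas phase.

Where does the step lead once the saddle point is passed? The step has a reaction energy of 11.7 kcal/mol between the minima at the two ends of the path, in electronic energy at B3LYP-D3(BJ)/def2-SVP in the gas phase. It also has a reaction energy of 14.1 kcal/mol between the minima at the two ends of the path, in electronic energy at ωB97M-V/def2-TZVP//B3LYP-D3(BJ)/def2-SVP in the gas phase.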